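`Fc1ccccc1/[N:2]=[CH:3]/[O:5][c:6]1ccccc1>>Fc1ccccc1[N:2]([CH:3]=[O:5])[c:6]1ccccc1`

`CC(C)/[N:2]=[CH:3]/[O:5][c:6]1ccccc1>>CC(C)[N:2]([CH:3]=[O:5])[c:6]1ccccc1`

The two reactions drawn here belong to one class: read from left to right, each is a Chapman rearrangement.

The single change between the two structures is the group on N2: a 2-fluorophenyl ring in the 2-fluorophenyl member, an isopropyl group in the isopropyl member. In the 2-fluorophenyl member that ring is bonded to N2 through a ring carbon, and the fluorine stands on the neighbouring ring carbon. In the isopropyl member N2 carries a carbon with one hydrogen and two methyl groups. The rest of the two reactants is identical. N2 is joined by a double bond to C3, C3 carries one hydrogen and O5, and O5 is bonded to C6, a carbon of an unsubstituted phenyl ring. In both reactions C6-N2 forms and C6-O5 breaks, and the phenyl ring ends up on nitrogen. O5-C3 rises to a double bond and C3-N2 drops to a single bond. The changed group sits directly on N2, an atom of the new bond, and its own bond to N2 stays in place. The 2-fluorophenyl member gives a formamide whose N2 carries the 2-fluorophenyl ring, the phenyl ring and the formyl carbon C3. The isopropyl member gives a formamide whose N2 carries the isopropyl group, the phenyl ring and C3.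

Two barriers that lie 1.0 kcal/mol or less apart count as too close to call; for either member a barrier is the height above the reactant at its lowest located minimum; the energies at both levels rest on the geometries optimised at B3LYP-D3(BJ)/def2-SVP; the kind of energy and the medium stay the same throughout: electronic energy, in the gas phase.

For the 2-fluorophenyl member the barrier at B3LYP-D3(BJ)/def2-SVP is 43.1 kcal/mol, for the isopropyl member it is 45.5 kcal/mol; the gap is 2.4 kcal/mol, and the lower barrier is the 2-fluorophenyl member's.

At B3LYP-D3(BJ)/def2-TZVP the calculation gives 42.1 kcal/mol for the 2-fluorophenyl member and 43.7 kcal/mol for the isopropyl member; between the two lies a gap of 1.6 kcal/mol, the 2-fluorophenyl member being the lower.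

The change from B3LYP-D3(BJ)/def2-SVP to B3LYP-D3(BJ)/def2-TZVP moves the 2-fluorophenyl member's barrier by -1.0 kcal/mol and the isopropyl member's by -1.8 kcal/mol: the gap (the isopropyl member's barrier less the 2-fluorophenyl member's) goes from +2.4 kcal/mol to +1.6 kcal/mol and so moves by 0.8 kcal/mol.

Across 178 counted pairs of 132 reactions in this class, the same change of level moves a barrier by 0.6 kcal/mol in the median and a pair's gap by 0.3 kcal/mol, sizes without sign; eight of ten gaps move by 0.7 kcal/mol or less; where the gap is called at B3LYP-D3(BJ)/def2-SVP, in 99 pairs, the order holds at B3LYP-D3(BJ)/def2-TZVP in 83, turns in none and is too close to call in 16; this pair is one of those counted.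

If a further pair of this class is in question, the gap at B3LYP-D3(BJ)/def2-TZVP is estimated as the gap at B3LYP-D3(BJ)/def2-SVP, plus or minus 0.7 kcal/mol in eight cases of ten; a barrier by itself moves by 0.6 kcal/mol in the median, at least twice as far as a gap (0.3 kcal/mol); these numbers are on the change of level alone, not on how true either level is.

With 0.8 kcal/mol, the move of this pair's gap lies beyond the allowance of 0.7 kcal/mol; the pair's order holds: the 2-fluorophenyl member has the lower barrier at B3LYP-D3(BJ)/def2-SVP and at B3LYP-D3(BJ)/def2-TZVP.

How often such an estimate holds was counted on some computed cases of the class; for further cases it may hold less often.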